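Two bonds have to break in `COC(=O)[C:1]1=[C:3](c2ccncc2)[C@H:4]2O[C@@H:2]1[CH:7]=[CH:9]2>>COC(=O)[C:1]#[C:3]c1ccncc1.o1[cH:4][cH:9][cH:7][cH:2]1`: C4-C3 and C2-C1, and no bond forms between atoms that were unbonded. The step drawn here, read from left to right, is a retro-Diels-Alder loss of an alkyne from a 7-oxanorbornadiene to a furan.

The reactant `COC(=O)[C:1]1=[C:3](c2ccncc2)[C@@H:4]2[CH:9]=[CH:7][C@H:2]1O2` is a bicycle: a six-membered carbon ring of C1, C3, C4, C9, C7 and C2, with one oxygen bridging C4 and C2. That bridge also makes two five-membered rings, each holding the oxygen, C4 and C2; one closes through C1 and C3, the other through C7 and C9. The six-membered ring carries two carbon-carbon double bonds, C1-C3 and C9-C7. C4 and C2 are the bridgehead carbons, and each bears one hydrogen and the oxygen. C1 bears the methyl ester group, attached through its carbonyl carbon. C3 bears a pyridine ring, attached through the ring carbon opposite the nitrogen. C7 and C9 each bear one hydrogen.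

When C4-C3 breaks, C4 is cut from the pyridine-bearing carbon; when C2-C1 breaks, C2 is cut from the ester-bearing carbon. The step splits one molecule into two, `COC(=O)[C:1]#[C:3]c1ccncc1` and `[cH:7]1[cH:9][cH:4]o[cH:2]1`. C1-C3 rises to a triple bond, and this alkyne keeps the ester group on C1 and the pyridine ring on C3. In the furan, a five-membered ring of the oxygen, C4, C9, C7 and C2, C4-C9 and C7-C2 rise to double bonds and C9-C7 drops to a single bond. Each of the four ring carbons bears one hydrogen, and the oxygen stays bonded to C4 and C2.

Gas phase, electronic energies, barriers from the reactant at its lowest located minimum; the geometries come from B3LYP-D3(BJ)/def2-SVP. From B3LYP-D3(BJ)/def2-SVP to ωB97M-V/def2-TZVP this step's barrier goes from 35.6 kcal/mol to 41.5 kcal/mol: by +5.9 kcal/mol. Over 153 steps of the class, computed alike, that change has a median of +5.4 kcal/mol; its middle eight tenths run from +3.9 kcal/mol to +7.1 kcal/mol: this step lies inside that span. For a next step of this class computed alike: add the class's median to the barrier at B3LYP-D3(BJ)/def2-SVP and allow for 1.7 kcal/mol: so near the sum came to the barrier at ωB97M-V/def2-TZVP in eight of ten or more of these steps. This step's own sum, 41.0 kcal/mol, misses its barrier at ωB97M-V/def2-TZVP by 0.5 kcal/mol: within the allowance.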